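The forecaster could see the structures, the bonds that change, and the level and medium of the calculation; it could see no number from that calculation. The reaction as drawn is `[O:4]=[C:2](C)[O:5][C@@H:7]([CH3:1])CSc1nc(NCc2ccc(-c3ccccn3)cc2)c2c(c(n[nH]2)C(C)C)n1>>[C:2](=[O:5])(C)[OH:4].[CH:7](=[CH2:1])CSc1nc2c(n[nH]c2c(n1)NCc1ccc(cc1)-c1ncccc1)C(C)C`. The drawing shows a loss of acetic acid from an acetate. In the reactant, O5 joins C7 to the acyl carbon C2, which also bears the carbonyl oxygen O4. C7 carries the methyl carbon C1, one of whose hydrogens is H1, and a methylene that bears the sulfur on a fused heteroaromatic ring system. Across the drawn step O4-H1 forms, while O5-C7 and C1-H1 break. C7-C1 turns into a double bond, C2-O4 drops to a single bond and C2-O5 becomes a double bond.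

The forecaster reasoned that O5-C7 would stretch well ahead of the proton transfer. It expected C7 to take on carbocation character and the acetate unit a partial negative charge. The forecaster judged that a secondary C7 would stabilize this charge better than a primary center, which should lower the barrier. The forecaster also expected the transition state to be somewhat looser at that bond. The inductive pull of the sulfur-bearing substituent and the support of the sulfur lone pairs were expected to nearly cancel. That should leave the barrier close to that of a simple secondary alkyl acetate. The forecaster reasoned that nothing in the gas phase would stabilize the charge separation, and that the electronic barrier would reflect this. For the geometry, the forecaster expected O5-C7 to be extended clearly beyond its length in the reactant. It expected C1-H1 to be only moderately stretched, with the proton nearer carbon. The forecaster reasoned that the proton transfer would come behind the breaking of the carbon-oxygen bond.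

The source of the geometries and energies is a neural network potential, OrbMol v2. The potential imitates ωB97M-V in def2-TZVPD. Every electronic energy carries a correction from a small network trained on like steps at the potential's target DFT level. The zero is the minimum at the start of the path, with gas-phase electronic energy. How high does the step climb? The computation returns an activation barrier of 44.3 kcal/mol. The blind forecast of 47.0 kcal/mol for the barrier proved 2.7 kcal/mol too high. The same step carries an 8.1 kcal/mol reaction energy between the path's two minima, where the products lie together as one complex. The barrier belongs to a single initial conformer.

How far have the bonds changed at the transition state? Wiberg bond orders were taken from GFN2-xTB. The acetate unit shows O4-H1 with a bond order of 0.32 at the transition state, C2-O4 with a bond order of 1.42 and C2-O5 with a bond order of 1.49. Around C7 and C1 stand C7-C1 with a bond order of 1.41, O5-C7 with a bond order of 0.28 and C1-H1 with a bond order of 0.48.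

The lengths complete the description of this structure. The new bond to hydrogen appears as an O4-H1 distance of 1.36 Å in the transition state, set against an O4-H1 distance of 0.98 Å at the path's end. For the carbon-oxygen bond on C7, the optimised structures give O5-C7 at 1.45 Å at the path's reactant end and an O5-C7 distance of 2.07 Å in the transition state. The guess of 2.10 Å for O5-C7 turned out 0.03 Å too long. The bond that H1 gives up shows C1-H1 at 1.09 Å at the reactant end of the path and a C1-H1 distance of 1.29 Å in the transition structure. The forecast of 1.30 Å for C1-H1 lay 0.01 Å too long. Zero-point energy is missing from the electronic energies, while a hydrogen moves in this step.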